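`CC(=O)[C:1]#[N+:3][O-:7].CS(=O)(=O)[C:2](C)=[CH2:8]`

Two bonds have to be made here, C1-C2 and O7-C8, and none is broken outright. That is what the drawn structures say, and a sceptic begins by checking it atom by atom.

The one reactant is `CC(=O)[C:1]#[N+:3][O-:7]`. Its C1 carries an acetyl group and is triply bonded to N3, which bears a formal positive charge; O7 on N3 bears the negative one. The other reactant is `CS(=O)(=O)[C:2](C)=[CH2:8]`. Its C2 carries a methyl group and a methylsulfonyl group and is doubly bonded to the methylene carbon C8. In the product `CC(=O)[C:1]1=[N:3][O:7][CH2:8][C@:2]1(C)S(C)(=O)=O` the atoms C1, N3, O7, C8 and C2 make a ring of five. Within it C1-N3 drops to a double bond and C2-C8 drops to a single bond. C2 ends with four different neighbours.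

The drawing leaves several things open. Where do the atoms stand at the start of the stretch in which the bonds change, and what has been paid in energy by then? Where on that stretch does the transition state lie? How high is it? Do the bonds change in one go or in separate episodes?

An energy means nothing until its terms are fixed: barriers are counted from the complex of the two partners; unless something else is named they are given in electronic energy, in the gas phase, at B3LYP-D3(BJ)/def2-SVP. A bond order needs the same care: the bond orders are of Wiberg's kind, in the IAO basis and the charges are IAO charges.

Now to the reactant end of the stretch, with an eye on the two gaps that have to close, from C1 to C2 and from O7 to C8. 2% into the stretch of the path in which the bonds change, the electronic energy at B3LYP-D3(BJ)/def2-SVP in the gas phase stands at 10.8 kcal/mol above the complex of the two partners; C1-C2 is 2.59 Å long (bond order 0.05), O7-C8 is 2.57 Å long (0.05).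

The next thing to know is the place of the top. In the calculation, the transition state comes at 34% of the stretch of the path in which the bonds change. How is that position to be judged? The computed bond orders answer that judged by how far the bond changes have come, the transition state is early.

What remains beyond the top is the closing of the ring, so the same two distances and their bond orders are the things to look at again, at a place past the saddle point. 48% into the stretch of the path in which the bonds change, the electronic energy at B3LYP-D3(BJ)/def2-SVP in the gas phase stands at 14.8 kcal/mol above the complex of the two partners; C1-C2 is 2.04 Å long (bond order 0.50), O7-C8 is 2.17 Å long (0.40).

For each new bond one can ask where its own midpoint falls. The computed path has it that C1-C2 reaches half of its change at 48% of the stretch of the path in which the bonds change. For the other bond, O7-C8 reaches half of its change at 54% of that stretch.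

Is there any pause in all this, any second episode? On that, along the path the bonds change in one stage.

That leaves the height, which a sceptic wants from two methods. The optimised path has a 17.6 kcal/mol barrier in electronic energy above the complex of the two partners at B3LYP-D3(BJ)/def2-SVP in the gas phase. On the same geometries the second method gives a 21.1 kcal/mol barrier in electronic energy above the complex of the two partners at ωB97M-V/def2-TZVP//B3LYP-D3(BJ)/def2-SVP in the gas phase.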